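`CC(=O)[N:9]=[S@:6](c1ccccc1)[CH2:8][CH:4]=[CH2:3]`

The reactant carries a phenyl ring on S6, and S6 also bears the allyl chain through C8 and a double bond to N9. An acetyl group sits on N9. The chain runs from C8 through C4 to the methylene end C3, and the carbon-carbon double bond lies between C4 and C3. The reaction as drawn is `CC(=O)[N:9]=[S@:6](c1ccccc1)[CH2:8][CH:4]=[CH2:3]>>CC(=O)[N:9]([CH2:3][CH:4]=[CH2:8])[S:6]c1ccccc1`. As drawn, from left to right, this step is a [2,3] rearrangement of an allyl sulfilimine to an N-allyl sulfenamide.

Reading along the atoms N9, S6, C8, C4 and C3, the new bond joins the two ends of this sequence. On the drawing, C3-N9 forms and C8-S6 breaks. C3-C4 drops to a single bond, and C4-C8 rises to a double bond. The sulfur-nitrogen link is drawn double on the left and single on the right. The phenyl ring remains on S6 and the acetyl group remains on N9, so in the drawn product N9 carries three groups: S6, the acetyl carbon and C3. S6 is drawn with a defined configuration in the reactant and with none in the product.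

What the drawing leaves open lies along the path. For the energies that come, barriers are counted from the minimum at the reactant end of the path; unless something else is named they are given in electronic energy, in the gas phase, at B3LYP-D3(BJ)/def2-SVP. For the bonds, the bond orders are of Wiberg's kind, in the IAO basis.

The two bonds to watch are C3-N9 and C8-S6: at 3% of the stretch of the path in which the bonds change the electronic energy at B3LYP-D3(BJ)/def2-SVP in the gas phase is 5.0 kcal/mol above the minimum at the reactant end of the path, with C3-N9 at 2.80 Å (bond order 0.05), C8-S6 at 1.99 Å (0.73).

Where does the transition state lie? The transition state lies at 47% of the stretch of the path in which the bonds change. How high is it? The computed path has a barrier of 12.2 kcal/mol in electronic energy above the minimum at the reactant end of the path at B3LYP-D3(BJ)/def2-SVP in the gas phase. Beside it stands a barrier of 22.2 kcal/mol in electronic energy above the minimum at the reactant end of the path at ωB97M-V/def2-TZVP//B3LYP-D3(BJ)/def2-SVP in the gas phase.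

How far have C3-N9 and C8-S6 come at the transition state, taken as a pair? The two forming and breaking bonds have made 46% of their change in bond order at the transition state, on average: by that measure (under 40% early, over 60% late) it is central; where it lies on the way, in per cent of the stretch, is another measure. Which of the two has come further there? At the transition state, C8-S6 is further along than C3-N9. Do the two bonds change together or one after the other? Along the path C8-S6 changes before C3-N9. The path runs in one stage.

On the other side of the transition state the atoms to look at are again N9 and C3, then S6 and C8. For these atoms, at 75% of the stretch of the path in which the bonds change the electronic energy at B3LYP-D3(BJ)/def2-SVP in the gas phase is 5.5 kcal/mol above the minimum at the reactant end of the path, with C3-N9 at 1.82 Å (bond order 0.70), C8-S6 at 2.73 Å (0.10). The point at 75% of that stretch is not the path's end: its energy stands 31.7 kcal/mol above the minimum at the product end of the path. The calculation gives a reaction energy in electronic energy between the minima at the two ends of the path at B3LYP-D3(BJ)/def2-SVP in the gas phase that comes to -26.2 kcal/mol. A basis as small as def2-SVP describes oxidised sulfur poorly. On the same geometries the more reliable ωB97M-V/def2-TZVP gives this step a reaction energy of -19.7 kcal/mol.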